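I start from what is drawn. The electrophile is `COC(=O)[CH2:9][Cl:5]`. C9 is a methylene carbon. It carries Cl5 on one side and the ester carbonyl carbon on the other. The nucleophile is `[N-:4]=[N+:3]=[N-:7]`, three nitrogens in a row, with a formal negative charge on each end nitrogen and a positive one on N3. The products are `COC(=O)[CH2:9][N:4]=[N+:3]=[N-:7]` and `[Cl-:5]`. I commit to the bookkeeping. N4-C9 forms. C9-Cl5 breaks. The charge ends up on chloride.

How high is the climb? The forecaster reasoned that C9 is a primary carbon and should be open to attack from the side opposite the chlorine. It reasoned that the neighbouring carbonyl would stabilise the transition state and should bring the barrier down against a simple alkyl chloride. It thought that the continuum would stabilise the separated ions more than the charge-spread transition state, so that the barrier should stay away from very small values. For the reaction energy the forecaster argued that chloride should be the more stable anion in this medium. It judged that the new carbon-nitrogen bond would be somewhat stronger than the bond given up, so it expected a release of energy.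

Now I need a convention: unless something else is named, an energy here is an electronic energy at ωB97M-V/def2-TZVP on geometries from B3LYP-D3(BJ)/ma-def2-SVP (with p functions on hydrogen) in a conductor-like polarizable continuum model of acetonitrile, and a barrier is counted from the separated molecules; the geometries were optimised in that medium too. With that fixed, the saddle point has a barrier in electronic energy above the separated molecules at ωB97M-V/def2-TZVP//B3LYP-D3(BJ)/ma-def2-SVP (with p functions on hydrogen) in a conductor-like polarizable continuum model of acetonitrile that comes to 14.3 kcal/mol. The blind forecast of 18.0 kcal/mol for the barrier in electronic energy above the separated molecules at ωB97M-V/def2-TZVP//B3LYP-D3(BJ)/ma-def2-SVP (with p functions on hydrogen) in a conductor-like polarizable continuum model of acetonitrile lies 3.7 kcal/mol over the calculated value. Across the whole step the calculation finds a reaction energy in electronic energy between the separate, relaxed molecules of the two sides at ωB97M-V/def2-TZVP//B3LYP-D3(BJ)/ma-def2-SVP (with p functions on hydrogen) in a conductor-like polarizable continuum model of acetonitrile that comes to -18.2 kcal/mol. On the energy balance of the two sides: the blind forecast of -10.0 kcal/mol for the reaction energy in electronic energy between the separate, relaxed molecules of the two sides at ωB97M-V/def2-TZVP//B3LYP-D3(BJ)/ma-def2-SVP (with p functions on hydrogen) in a conductor-like polarizable continuum model of acetonitrile lies 8.2 kcal/mol over the calculated value.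

That was one number for the barrier. I go through the others, one kind of energy at a time. Zero-point energy comes next: going from electronic energy to electronic energy with zero-point energy at B3LYP-D3(BJ)/ma-def2-SVP (with p functions on hydrogen) in a conductor-like polarizable continuum model of acetonitrile moves the barrier, counted from the separated molecules, by 0.2 kcal/mol, which counts as about the same. Then enthalpy. The enthalpy of activation is the enthalpy of the transition state minus that of the starting point, thermal energy included. Here going from electronic energy to enthalpy at B3LYP-D3(BJ)/ma-def2-SVP (with p functions on hydrogen) in a conductor-like polarizable continuum model of acetonitrile moves the barrier, counted from the separated molecules, by 0.1 kcal/mol, which counts as about the same. Then free energy, where going from electronic energy to free energy (harmonic, 1 atm) at B3LYP-D3(BJ)/ma-def2-SVP (with p functions on hydrogen) in a conductor-like polarizable continuum model of acetonitrile raises the barrier, counted from the separated molecules, by 9.6 kcal/mol. I write down a barrier in free energy (harmonic, 1 atm) above the separated molecules at ωB97M-V/def2-TZVP//B3LYP-D3(BJ)/ma-def2-SVP (with p functions on hydrogen) in a conductor-like polarizable continuum model of acetonitrile that comes to 23.9 kcal/mol. With the low modes treated differently I get a barrier in free energy (low modes after Grimme, 1 atm) above the separated molecules at ωB97M-V/def2-TZVP//B3LYP-D3(BJ)/ma-def2-SVP (with p functions on hydrogen) in a conductor-like polarizable continuum model of acetonitrile that comes to 24.3 kcal/mol. Changing the standard state leaves me with a barrier in free energy (harmonic, 1 M) above the separated molecules at ωB97M-V/def2-TZVP//B3LYP-D3(BJ)/ma-def2-SVP (with p functions on hydrogen) in a conductor-like polarizable continuum model of acetonitrile that comes to 22.0 kcal/mol.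

Last question: from where do I count? I move the starting point, and the same saddle point has a barrier in electronic energy above the complex of the two partners at ωB97M-V/def2-TZVP//B3LYP-D3(BJ)/ma-def2-SVP (with p functions on hydrogen) in a conductor-like polarizable continuum model of acetonitrile that comes to 16.9 kcal/mol. In free energy it has a barrier in free energy (harmonic, 1 atm) above the complex of the two partners at ωB97M-V/def2-TZVP//B3LYP-D3(BJ)/ma-def2-SVP (with p functions on hydrogen) in a conductor-like polarizable continuum model of acetonitrile that comes to 18.4 kcal/mol. At the level of the geometries, counted from the complex of the two partners the barrier in electronic energy at B3LYP-D3(BJ)/ma-def2-SVP (with p functions on hydrogen) in a conductor-like polarizable continuum model of acetonitrile is 2.2 kcal/mol higher than counted from the separated molecules. Keep basis-set superposition in mind: with a double-zeta basis, partners that sit close use each other's basis functions, so the complex and the saddle point both come out a few kcal/mol too low relative to the separated molecules.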